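What could the forecaster see, and what not? It had the drawn reaction, `FC(F)(F)[C:5]#[N+:2][N-:9]c1ccccc1.Cl[C:3]#[CH:7]>>FC(F)(F)[c:5]1[n:2][n:9](-c2ccccc2)[c:3](Cl)[cH:7]1`, with the level and the medium, and it was told which bonds change. It had no energy and no length from the calculation.

As drawn, from left to right, this step is a 1,3-dipolar cycloaddition of a nitrile imine to an alkyne.

Partner A is `FC(F)(F)[C:5]#[N+:2][N-:9]c1ccccc1`, which bears N2, C5 and N9, and partner B is `[CH:7]#[C:3]Cl`, which bears C3 and C7. Two bonds form, C5-C7 and N9-C3. The ring of the product has five atoms: C5, N2, N9, C3 and C7. The trifluoromethyl group stands on C5, the phenyl group on N9 and the chlorine on C3, while C7 keeps its hydrogen.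

Which contact should be the tighter one? The forecaster reasoned that C5 should be the more reactive end of the dipole toward C7. It expected C7, the carbon with the hydrogen, to be the more accessible end of the alkyne. The forecaster thought that N9 should meet resistance from its phenyl group on the way to C3. It expected the chlorine on C3 to add to that resistance. The forecaster concluded that the C5-C7 distance should be clearly shorter than the N9-C3 distance at the transition state.

How high should the climb be? The forecaster judged that the trifluoromethyl group would lower the frontier orbital of the dipole. It expected partner B to be only mildly activated, and it thought the orbital match mediocre. The forecaster expected the cost of bringing two molecules together in the gas phase to add a penalty to the free-energy barrier.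

Where on the path should the transition state lie? The forecaster argued that the step should release a great deal of free energy. It concluded that the long forming bonds and that release should place the transition state early.

The distances come first. In the optimised saddle point the calculation has C5-C7 at 2.31 Å at the transition state. The forecast of 2.20 Å for C5-C7 came out 0.11 Å too short, which counts as a hit. The other new contact is N9-C3 at 2.59 Å. The forecast of 2.55 Å for N9-C3 came out 0.04 Å too short, which counts as a hit.

Then the height of the climb. Unless something else is named, an energy here is a free energy (low modes after Grimme, 1 atm) at ωB97M-V/def2-TZVP on geometries from B3LYP-D3(BJ)/def2-SVP in the gas phase and a barrier is counted from the separated molecules. For the electronic part, the 9.1 kcal/mol of electronic energy to distort partner A, the 4.9 kcal/mol of electronic energy to distort partner B and the electronic interaction energy of -10.5 kcal/mol between them add up to the barrier of 3.5 kcal/mol in electronic energy above the separated molecules at B3LYP-D3(BJ)/def2-SVP in the gas phase. For the step as drawn, the calculation arrives at a 19.7 kcal/mol barrier above the separated molecules, in free energy (low modes after Grimme, 1 atm) at ωB97M-V/def2-TZVP//B3LYP-D3(BJ)/def2-SVP in the gas phase. The blind forecast of 24.0 kcal/mol for the barrier in free energy (low modes after Grimme, 1 atm) above the separated molecules at ωB97M-V/def2-TZVP//B3LYP-D3(BJ)/def2-SVP in the gas phase came out 4.3 kcal/mol too high.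

That leaves the place of the saddle point on the path. Over the whole step the computed result is a reaction energy of -100.7 kcal/mol between the separate, relaxed molecules of the two sides, in free energy (low modes after Grimme, 1 atm) at ωB97M-V/def2-TZVP//B3LYP-D3(BJ)/def2-SVP in the gas phase. As for the course of the step, the path runs in one stage. By bond order is meant the Wiberg bond order in the IAO basis, by charge the IAO charge, at B3LYP-D3(BJ)/def2-SVP. The saddle point carries C5-C7 with a bond order of 0.22 at the transition state and N9-C3 with a bond order of 0.13. The two forming bonds have made 13% of their change in bond order on average. The blind forecast that the transition state would be early holds: this is an early transition state.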